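`[CH2:7]=[N+:5]=[N-:2].COC(=O)[C:3](CO)=[CH2:1]>>COC(=O)[C@:3]1(CO)[N:2]=[N:5][CH2:7][CH2:1]1`

`[CH2:7]=[N+:5]=[N-:2].CC[C:3](C(=O)OC)=[CH2:1]>>CC[C@:3]1(C(=O)OC)[N:2]=[N:5][CH2:7][CH2:1]1`

The pair shown is made of two reactions of a single class: from left to right as drawn, a 1,3-dipolar cycloaddition of a diazo compound to an alkene each time.

One thing separates the two drawings: C3 carries a hydroxymethyl group in the hydroxymethyl member and an ethyl group in the ethyl member. Each left-hand side holds two molecules. One is the same diazo compound in both reactions, a chain of C7, N5 and N2 with a positive charge on N5 and a negative charge on N2. The other is a methyl ester built on an alkene, with a bare methylene end at C1 and the substituted end at C3, where the ester group and the changed group both sit. Each right-hand side holds one molecule, a ring of five atoms running C3, N2, N5, C7, C1 and back to C3. For both members, the right-hand side has two new bonds, C7-C1 and N2-C3. C7-N5 drops to a single bond, and so does C1-C3. The formal charges on N5 and N2 are gone. The changed group stands on C3 on each side: on the left on a carbon of the alkene double bond, on the right on the ring carbon bonded to N2. That places it directly on an atom whose bonds change.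

A difference of 1.0 kcal/mol or less is too close to call; above that, the lower reaction energy is the more negative or less positive one; neither kind of energy has structures of its own: structures and harmonic frequencies are those of B3LYP-D3(BJ)/def2-SVP; right-hand side less left-hand side, taken between the separate, relaxed molecules of the two sides: that is either member's reaction energy; what is compared throughout is the reaction energy at B3LYP-D3(BJ)/def2-SVP in the gas phase; each free energy is that of ideal gases at 1 atm and 298.15 K; a product that is one molecule has less free motion than the two reactants had, and only the free energy counts that loss of entropy.

For the reaction energy in electronic energy the calculation returns -33.8 kcal/mol for the hydroxymethyl member and -32.3 kcal/mol for the ethyl member, so that the hydroxymethyl member lies 1.5 kcal/mol lower.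

In free energy the reaction energy of the hydroxymethyl member is -16.1 kcal/mol and that of the ethyl member -14.5 kcal/mol, so that the hydroxymethyl member lies 1.6 kcal/mol lower.

The difference, the ethyl member's reaction energy less the hydroxymethyl member's, is what a formal exchange would cost or give: the ethyl member's reaction forwards together with the hydroxymethyl member's backwards.

On going from electronic energy to free energy the reaction energy of the hydroxymethyl member shifts by +17.7 kcal/mol, the one of the ethyl member by +17.8 kcal/mol; the difference was +1.5 kcal/mol and becomes +1.6 kcal/mol: a change of 0.1 kcal/mol.

For 132 pairs from 150 reactions of the class, 0.4 kcal/mol is the median size of a difference's change, 17.9 kcal/mol that of a reaction energy's shift; in eight pairs out of ten the change is 0.8 kcal/mol or less; for the 92 pairs that can be ranked in electronic energy, the ranking in free energy is the same in 81, reversed in none and too close to call in 11; that count includes this pair.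

On a further pair from this class, the difference in electronic energy serves as the estimate in free energy, to within 0.8 kcal/mol eight times out of ten; of the 92 ranked pairs the ranking survives in 81; one reaction energy alone shifts by 17.9 kcal/mol in the median, at least double the 0.4 kcal/mol of a difference; the counts compare one setting with the other and give no verdict on the harmonic treatment.

This pair's own difference changes by 0.1 kcal/mol between the two settings, within the rule's 0.8 kcal/mol; the hydroxymethyl member stays the lower member, in electronic energy and in free energy.

How often such an estimate holds was counted on some computed cases of the class; for further cases it may hold less often.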